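In `CC[N+:8](=[CH2:1])[O-:7].CCC/[CH:6]=[CH:5]/C>>CCC[C@H:6]1[CH2:1][N:8](CC)[O:7][C@@H:5]1C`, two bonds have to form, C1-C6 and O7-C5, and C1-N8 and C6-C5 each drop to a single bond. In `[CH2:1]=[N+:8]([O-:7])CC`, N8 carries the ethyl group and the formal positive charge, O7 carries the formal negative charge, and C1 is a methylene end. In `C/[CH:5]=[CH:6]/CCC`, C5 and C6 are the alkene carbons: C5 bears the methyl group and C6 the propyl chain. The step drawn here, read from left to right, is a 1,3-dipolar cycloaddition of a nitrone to an alkene. The transition state is exo, with the methyl group as the reference group, and its reacting atoms form a ring of five atoms.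

How high is the barrier of this step, and which of the numbers quoted for one and the same saddle point does that word mean? A convention comes first: the level is ωB97M-V/def2-TZVP//B3LYP-D3(BJ)/def2-SVP in the gas phase, the energies are given in electronic energy and a barrier is counted from the separated molecules, unless something else is named. On this footing the calculation finds a barrier that comes to 13.2 kcal/mol in electronic energy above the separated molecules at ωB97M-V/def2-TZVP//B3LYP-D3(BJ)/def2-SVP in the gas phase. With zero-point energy, the same saddle point has a barrier that comes to 14.5 kcal/mol in electronic energy with zero-point energy above the separated molecules at ωB97M-V/def2-TZVP//B3LYP-D3(BJ)/def2-SVP in the gas phase.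

The enthalpy of activation is the enthalpy of the transition state minus that of the separated reactants, with the vibrational and thermal terms included in both. For this step it appears as a barrier that comes to 14.0 kcal/mol in enthalpy above the separated molecules at ωB97M-V/def2-TZVP//B3LYP-D3(BJ)/def2-SVP in the gas phase. As a shift, the barrier, counted from the separated molecules, moves by 0.8 kcal/mol when enthalpy takes the place of electronic energy at B3LYP-D3(BJ)/def2-SVP in the gas phase: the two values count as about the same.

Free energy is the next kind, taken at first with harmonic vibrations: the step has a barrier that comes to 27.4 kcal/mol in free energy (harmonic, 1 atm) above the separated molecules at ωB97M-V/def2-TZVP//B3LYP-D3(BJ)/def2-SVP in the gas phase. For this kind of energy, the barrier, counted from the separated molecules, rises by 14.2 kcal/mol when free energy (harmonic, 1 atm) takes the place of electronic energy at B3LYP-D3(BJ)/def2-SVP in the gas phase. What does the treatment of the low modes do? Their treatment after Grimme gives a barrier that comes to 27.9 kcal/mol in free energy (low modes after Grimme, 1 atm) above the separated molecules at ωB97M-V/def2-TZVP//B3LYP-D3(BJ)/def2-SVP in the gas phase.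

The standard state remains. On the concentration standard, the harmonic treatment gives a barrier that comes to 25.5 kcal/mol in free energy (harmonic, 1 M) above the separated molecules at ωB97M-V/def2-TZVP//B3LYP-D3(BJ)/def2-SVP in the gas phase. The same standard state with the low modes after Grimme gives a barrier that comes to 26.0 kcal/mol in free energy (low modes after Grimme, 1 M) above the separated molecules at ωB97M-V/def2-TZVP//B3LYP-D3(BJ)/def2-SVP in the gas phase.

Where does the step lead? The drawn product `CCC[C@H:6]1[CH2:1][N:8](CC)[O:7][C@@H:5]1C` holds a ring of five atoms: C1, C6, C5, O7 and N8. The path ends with a -30.0 kcal/mol reaction energy in electronic energy between the minima at the two ends of the path at ωB97M-V/def2-TZVP//B3LYP-D3(BJ)/def2-SVP in the gas phase. The geometry level has a -24.4 kcal/mol reaction energy in electronic energy between the minima at the two ends of the path at B3LYP-D3(BJ)/def2-SVP in the gas phase.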